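What sits on the reacting atoms? Read it off the drawing: `C[N-:7][N+:8]#[C:4]c1ccc(F)cc1.C[N:2]=[CH2:3]>>C[N:7]1[N:8]=[C:4](c2ccc(F)cc2)[N:2](C)[CH2:3]1`. As drawn, from left to right, this step is a 1,3-dipolar cycloaddition of a nitrile imine to an imine. Start with the nitrile imine, the left-hand molecule. N7 carries a methyl group and the formal negative charge. N8 carries the formal positive charge and has no group of its own, only N7 and C4 as neighbours. C4 bears a phenyl ring with a fluorine para to it. And the imine? N2 carries a methyl group, and C3 is a methylene end with two hydrogens, joined to N2 by a double bond. Which bonds must form? You need two: C4-N2 and N7-C3, each a new single bond. What happens to the multiple bonds? N2-C3 drops to a single bond, while C4-N8, drawn triple in the nitrile imine, is drawn double in the product. What does the product look like? Its ring runs from N7 through N8, C4, N2 and C3 back to N7, with the methylene carbon C3 standing between the two methyl-bearing nitrogens, and neither N7 nor N8 has a formal charge. Each barrier stands above the separated molecules; every barrier here is an electronic energy at B3LYP-D3(BJ)/def2-SVP; the structures are the gas-phase ones throughout, and a solvent model is laid on them in single-point calculations. This step's barrier stands at 3.3 kcal/mol in a conductor-like polarizable continuum model of acetonitrile and at 2.7 kcal/mol in the SMD (solvation model based on density) continuum model of acetonitrile; the shift with the change of model is -0.6 kcal/mol. Across the 38 steps counted in this class, the barrier shifts by a median of -0.9 kcal/mol, in eight of ten steps by -1.5 kcal/mol to -0.3 kcal/mol; this step belongs to those counted and lies within that span. If a further step of this class is in question, the class's rule gives that step's barrier in the SMD model of acetonitrile as the one in the conductor-like model of acetonitrile less 0.9 kcal/mol, plus or minus 0.6 kcal/mol, the span's greatest distance from the median; no error of a continuum model is in that margin, only the spread of the shift; more than half of the median shift is margin here (0.6 kcal/mol of 0.9 kcal/mol): the direction carries to a further step, the size much less so. Taking this step as the case, 3.3 kcal/mol less 0.9 kcal/mol is 2.4 kcal/mol; in the SMD model of acetonitrile the calculation finds 2.7 kcal/mol, so that 0.3 kcal/mol lies between the two, inside the margin; had nothing been taken off, 0.6 kcal/mol would lie between the two.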